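What could the forecaster see, and what not? It had the two reactants, `C[CH:4]=[CH2:1]` and `CN1N[C:9](=O)[C:6]1=O`, the product `CN1N[C:9](=O)[CH:4](C)[CH2:1][C:6]1=O`, and the list of bonds that change. No energy, length or bond order of the calculation was before it.

What do the drawn structures say? In the ring reactant two carbonyl carbons, C9 and C6, are bonded to each other inside a ring of four atoms. In the product the two alkene carbons stand between them. C4-C9 forms, C1-C6 forms, and C9-C6 breaks. C4-C1 drops to a single bond. C4 bears the methyl group and C1 is the methylene end. The ring of four atoms has become a ring of six, and the four reacting carbons make up a ring of four atoms at the saddle point.

How high did the forecaster think the barrier would be? The forecaster reasoned that an alkene inserting into a sigma bond is poorly set up for a smooth transition state. It expected a high barrier. The forecaster thought that opening the small ring would relieve the cost only in part, and it thought that a bond between two neighbouring carbonyl carbons should be weak.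

Where did it place the transition state? The forecaster argued that the product should be much more stable than the reactant pair, so that the transition state should not be late. It expected a middle position.

What did it think of the two lengths? The forecaster reasoned that C1 should be the exposed end of the alkene, and that the methyl group should steady positive character at C4. It therefore expected C1-C6 to be the more developed of the two new bonds, yet it expected that bond still to be rather long. The forecaster thought that the oxygens and nitrogens could take up density arriving at C6, so that stretching C9-C6 should cost less. It expected C9-C6 to be clearly stretched.

What does the saddle point look like? The calculation gives 2.40 Å for C4-C9 and 1.73 Å for C1-C6 and 1.97 Å for C9-C6 at the transition state.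

How far has each bond come? A word on terms: by bond order is meant the Wiberg bond order in the IAO basis, by charge the IAO charge, at B3LYP-D3(BJ)/def2-SVP on the data set's geometries. On the two new bonds, C1-C6 has made 65% of its change in bond order at the transition state, and C4-C9 has made 15% of its change in bond order. For the breaking bond, C9-C6 has made 48% of its change in bond order. Over all three, the three forming and breaking bonds have made 43% of their change in bond order on average. The alkene bond appears as C4-C1 with a bond order of 1.23.

Where does the charge sit on the alkene carbons? The calculation gives a charge of -0.30 e on C1 and a charge of 0.07 e on C4.

How are the energies given? For what comes next, the level is B3LYP-D3/TZVP in the gas phase and the energies are given in electronic energy, unless something else is named; a barrier is counted from the separate reactants, each as the data set optimised it on its own. The energies are the RGD1 data set's own, at B3LYP-D3/TZVP; the set assigned the saddle point to this reaction with a trained classifier and reports no path followed from it at a DFT level; bond orders and charges are ours, at B3LYP-D3(BJ)/def2-SVP on the data set's geometries.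

How high is the climb? The calculation gives a barrier of 54.9 kcal/mol in electronic energy at B3LYP-D3/TZVP in the gas phase (above the separate reactants, each as the data set optimised it on its own).

What separates the two sides? The calculation gives a reaction energy of -53.4 kcal/mol in electronic energy at B3LYP-D3/TZVP in the gas phase (between the molecules of the two sides, each as the data set optimised it on its own).

And the way back? The calculation gives a reverse barrier of 108.3 kcal/mol in electronic energy at B3LYP-D3/TZVP in the gas phase (above the product as the data set optimised it on its own).

Now the verdicts, item by item. On the barrier: the blind forecast of 45.0 kcal/mol for the barrier in electronic energy at B3LYP-D3/TZVP in the gas phase (above the separate reactants, each as the data set optimised it on its own) came out 9.9 kcal/mol too low.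

On the position of the saddle point: the blind forecast that the transition state would be central holds: the saddle point is central.

On the new bond at the methylene end: the blind forecast of 2.15 Å for C1-C6 at the transition state came out 0.42 Å too long.

On the bond between the carbonyl carbons: the forecast of 1.95 Å for C9-C6 came out 0.02 Å too short, which counts as a hit.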